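Every atom keeps its bonded partners on both sides of this step, and start and end are drawn alike. Here is the molecule, with a five-membered ring at its centre that carries a thione group and two aryl rings:

`c1c(C)[c:1](-[n:4]2c(=S)[nH][n:8][c:9]2-[c:7]2[c:3]([Cl:6])ccc[cH:5]2)c(cc1)C`

What moves? The chlorophenyl ring on C9, at the bond C9-C7. What happens here is the passage of two joined aromatic rings through a common plane. Where do the numbers come from? Energies and structures were taken from OrbMol v2, a neural network potential. Next to the axis, N8 is bare, N4 bears an aryl ring, C5 bears a hydrogen and C3 bears a chlorine. In the flat form N4 lines up with C5, and N8 with C3. A second flat form, N4 beside C3, was left out.

The forecaster looked at the flat form and saw a different contact on each side of C9-C7. On one edge, H5 on C5 pointed at N4, and the forecaster took the dimethylphenyl ring there to stay almost upright against the central ring, with H5 pressing on C1 and its pi cloud while the methyl groups above and below added only moderate strain. On the other edge, the chlorine on C3 faced N8, a small ring atom with no hydrogen, and the forecaster saw no severe clash there, only lone pairs repelling across a fairly short contact. The wide outer angles of the five-membered ring seemed to relieve both contacts, and conjugation seemed to win back a little energy in the flat form. This looked like the easier of the flat passages, with the chlorine kept away from the bulky nitrogen substituent. At the start, the forecaster pictured the rings well twisted by the chlorine and the neighbouring aryl group, yet short of fully perpendicular, with some conjugation and a stacking-like contact between the aryl rings favouring a partial turn. The barrier was judged moderate, with the strain shared between both contacts and partly offset by conjugation.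

What did the calculation find? The potential approximates ωB97M-V in def2-TZVPD. The angle between the two ring planes moves from about 55° through 0° at the saddle point to about 55°. For the twist at the start the guess was 62°, about 7° too wide. The torsion angle N4-C9-C7-C3 measures 180° at the transition state. How tight do the edges get? On the edge where N4 faces C5, the closest contact at the transition state is C1···H5 at 2.22 Å. At the transition state, where N8 meets C3, N8···Cl6 is down to 2.86 Å. What of the bond itself? C9-C7 reads 1.48 Å at the transition state, against 1.47 Å in the first minimum and 1.47 Å in the second minimum. The scale is gas-phase electronic energy, from the first minimum. The end minus the start comes to 0.0 kcal/mol, and the two count as level. How tall is the barrier? The path crosses a saddle point 5.0 kcal/mol above the start. The barrier is that of a single starting conformer. For the barrier the guess came to 8.0 kcal/mol, 3.0 kcal/mol too high.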